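Start with what sits on and next to the reacting atoms in `CO[C@]1(C)C[C@H:9]2[CH:8]=[CH:7][C@@H:5]1[C:2](=O)[O:6]2>>O=[C:2]=[O:6].CO[C@]1(C)C[CH:9]=[CH:8][CH:7]=[CH:5]1`. What does C5 carry? It holds the carbonyl carbon C2, and one of its ring neighbours is the carbon with the methoxy group and the methyl group. What does C9 carry? It holds the ring oxygen O6, and one of its ring neighbours is a methylene carbon. C7 and C8 are the two ends of the carbon-carbon double bond, each with one hydrogen, and they link C5 to C9. The ester bridge, made of C2 and O6, links C5 to C9 as well. As drawn, from left to right, this step is a retro-Diels-Alder loss of carbon dioxide from the bicyclic adduct of a 2-pyrone and an alkene.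

Which bonds have to change? You can read that off the two sides. C5-C2 breaks and C9-O6 breaks. O6-C2 rises to a double bond in the carbon dioxide. In the ring, C5-C7 rises to a double bond, C8-C9 rises to a double bond, and C7-C8 drops to a single bond.

So what is open? How high is the saddle point for this change, and how far does that number differ from level to level? You need to know where the structures come from: the saddle point and the minima on both sides were optimised at B3LYP-D3(BJ)/def2-SVP, and every other level is a single point on those geometries.

For the energies, energies are given in electronic energy at B3LYP-D3(BJ)/def2-SVP in the gas phase and a barrier is counted from the reactant at its lowest located minimum, unless something else is named. For the climb to the saddle point, the calculation gives a barrier that comes to 31.3 kcal/mol in electronic energy above the reactant at its lowest located minimum at B3LYP-D3(BJ)/def2-SVP in the gas phase. The whole step comes out with a reaction energy that comes to -3.2 kcal/mol in electronic energy between the separate, relaxed molecules of the two sides at B3LYP-D3(BJ)/def2-SVP in the gas phase.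

Which level comes next? Take the one with the same functional and another basis set. There you find a barrier that comes to 30.7 kcal/mol in electronic energy above the reactant at its lowest located minimum at B3LYP-D3(BJ)/6-31G(d)//B3LYP-D3(BJ)/def2-SVP in the gas phase. For the whole step, this level has a reaction energy that comes to -2.1 kcal/mol in electronic energy between the separate, relaxed molecules of the two sides at B3LYP-D3(BJ)/6-31G(d)//B3LYP-D3(BJ)/def2-SVP in the gas phase. From B3LYP-D3(BJ)/def2-SVP to B3LYP-D3(BJ)/6-31G(d)//B3LYP-D3(BJ)/def2-SVP the barrier, counted from the reactant at its lowest located minimum, moves by 0.6 kcal/mol: the two values count as about the same; both barriers are in electronic energy in the gas phase.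

Now keep that basis set and change the functional. This brings a barrier that comes to 40.6 kcal/mol in electronic energy above the reactant at its lowest located minimum at M06-2X/6-31G(d)//B3LYP-D3(BJ)/def2-SVP in the gas phase. The whole step stands at a reaction energy that comes to 3.4 kcal/mol in electronic energy between the separate, relaxed molecules of the two sides at M06-2X/6-31G(d)//B3LYP-D3(BJ)/def2-SVP in the gas phase. From B3LYP-D3(BJ)/def2-SVP to M06-2X/6-31G(d)//B3LYP-D3(BJ)/def2-SVP the barrier, counted from the reactant at its lowest located minimum, rises by 9.3 kcal/mol; both barriers are in electronic energy in the gas phase.

What about a level that differs in both functional and basis set? One remains, and it has a barrier that comes to 35.5 kcal/mol in electronic energy above the reactant at its lowest located minimum at ωB97X-D/6-311+G(d,p)//B3LYP-D3(BJ)/def2-SVP in the gas phase. Its figure for the whole step is a reaction energy that comes to -5.4 kcal/mol in electronic energy between the separate, relaxed molecules of the two sides at ωB97X-D/6-311+G(d,p)//B3LYP-D3(BJ)/def2-SVP in the gas phase. From B3LYP-D3(BJ)/def2-SVP to ωB97X-D/6-311+G(d,p)//B3LYP-D3(BJ)/def2-SVP the barrier, counted from the reactant at its lowest located minimum, rises by 4.2 kcal/mol; both barriers are in electronic energy in the gas phase.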